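`F[C:5]([CH:7]=[CH2:8])=[CH2:6].COC(=O)[C:3](Br)=[CH2:9]`

Before trusting any number, look at what is drawn. The diene `[CH2:8]=[CH:7][C:5](=[CH2:6])F` is common to all four members: fluorine stands on C5, C6 is the methylene end attached to that carbon, and the other methylene end, C8, is joined through C7. The other molecule carries its varied group on C3, the carbon that also holds the ester group, while its second alkene carbon, C9, is a bare methylene end.

What has to change? Two bonds form, C8-C3 and C6-C9, so the reacting atoms form a ring of six atoms at the transition state. C7-C5 rises to a double bond. C8-C7 drops to a single bond, and so do C5-C6 and C3-C9. The drawn product `COC(=O)[C@@:3]1(Br)[CH2:8][CH:7]=[C:5](F)[CH2:6][CH2:9]1` holds that ring, with fluorine still on C5 and the double bond now between C5 and C7.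

Where does the variation sit? On a reacting atom itself. Three members attach a halogen directly to C3: bromine in the bromo member `[CH2:9]=[C:3](Br)C(=O)OC`, fluorine in the fluoro member `[CH2:9]=[C:3](F)C(=O)OC` and chlorine in the chloro member `[CH2:9]=[C:3](Cl)C(=O)OC`. The hydroxymethyl member `[CH2:9]=[C:3](CO)C(=O)OC` attaches a carbon instead, a methylene carbon that bears the hydroxyl oxygen. The two forming bonds are therefore different as drawn: C8-C3 ends on the carbon with the ester group and the varied group, and C6-C9 joins two methylene carbons, neither of which carries the varied group.

What has to be known to rank the barriers? A forecast from the structures alone gives something to test. The forecaster assumed a reaction of normal electron demand and reasoned that a dienophile poorer in electrons at C3 and C9 would have the lower barrier. Bromine and chlorine should draw density away through the bonds and should ease the partial charge at C3. The forecaster thought that the polarizable bromine would do this best of the two, with chlorine close behind. Fluorine should withdraw strongly as well, but its lone pairs would give density back to the alkene and would work against that activation. The hydroxymethyl group was thought to be mildly donating and to give no help to charge at C3. The forecaster expected that the bromo member would have the lowest barrier, then the chloro member, then the fluoro member, and the hydroxymethyl member the highest.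

Checking this needs a convention: the level is ωB97M-V/def2-TZVP//B3LYP-D3(BJ)/def2-SVP in the gas phase and the energies are given in electronic energy, unless something else is named; a barrier is counted from the separated molecules. The blind forecast that the barriers would rise in the order the bromo member, the chloro member, the fluoro member and the hydroxymethyl member does not hold: in rising order of the barrier in electronic energy above the separated molecules at ωB97M-V/def2-TZVP//B3LYP-D3(BJ)/def2-SVP in the gas phase: the bromo member, 18.1 kcal/mol, and the chloro member, 18.5 kcal/mol, and the hydroxymethyl member, 18.9 kcal/mol, about the same; the fluoro member, 20.1 kcal/mol. The four members cover a range of 2.0 kcal/mol between the lowest and the highest value of the barrier in electronic energy above the separated molecules at ωB97M-V/def2-TZVP//B3LYP-D3(BJ)/def2-SVP in the gas phase in the series.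

Does anything else change from member to member along with those barriers? One quantity at a time, and the overall energy of the step comes first. The calculation gives a reaction energy of -50.6 kcal/mol in electronic energy between the separate, relaxed molecules of the two sides at ωB97M-V/def2-TZVP//B3LYP-D3(BJ)/def2-SVP in the gas phase for the bromo member. Beside it stands a reaction energy of -49.2 kcal/mol in electronic energy between the separate, relaxed molecules of the two sides at ωB97M-V/def2-TZVP//B3LYP-D3(BJ)/def2-SVP in the gas phase for the fluoro member. Then comes a reaction energy of -49.8 kcal/mol in electronic energy between the separate, relaxed molecules of the two sides at ωB97M-V/def2-TZVP//B3LYP-D3(BJ)/def2-SVP in the gas phase for the chloro member. To these belongs a reaction energy of -47.6 kcal/mol in electronic energy between the separate, relaxed molecules of the two sides at ωB97M-V/def2-TZVP//B3LYP-D3(BJ)/def2-SVP in the gas phase for the hydroxymethyl member.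

A reaction energy describes the two ends of the step, though, and a barrier belongs to the point between them. What has to be examined next is the transition state itself. Before any statement on how far a bond has come, the measure must be fixed: the bond orders are of Wiberg's kind, in the IAO basis, at B3LYP-D3(BJ)/def2-SVP. With that measure, the two forming bonds have made 35% of their change in bond order on average at the transition state of the bromo member, and the two forming bonds have made 34% of their change in bond order on average at the transition state of the fluoro member. The other two give the same kind of figure: the two forming bonds have made 35% of their change in bond order on average at the transition state of the chloro member, and the two forming bonds have made 34% of their change in bond order on average at the transition state of the hydroxymethyl member. Where on the path does that place them? The transition state is early in all four members.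

Could an average hide a difference between the two bonds? Each new bond has to be asked about separately. At the transition state of the bromo member, C8-C3 is less advanced than C6-C9, and at the transition state of the fluoro member, C8-C3 is less advanced than C6-C9. At the transition state of the chloro member, C8-C3 is less advanced than C6-C9, and at the transition state of the hydroxymethyl member, C8-C3 is less advanced than C6-C9.

What do the distances say, member by member? Take the bond to the carbon with the varied group: in rising order of the length of C8-C3 at the transition state: the fluoro member, 2.45 Å; the hydroxymethyl member, 2.49 Å; the chloro member, 2.55 Å, and the bromo member, 2.57 Å, about the same. Now the bond between the methylene ends: in rising order of the length of C6-C9 at the transition state: the bromo member, 2.04 Å, and the chloro member, 2.04 Å, about the same; the fluoro member, 2.10 Å, and the hydroxymethyl member, 2.10 Å, about the same. How evenly do the two bonds change in each member? In the calculation, in rising order of the synchronicity at the transition state: the bromo member, 0.62, and the chloro member, 0.63, about the same; the fluoro member, 0.72, and the hydroxymethyl member, 0.72, about the same.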